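Describe how the step `CO[c:5]1[cH:4][cH:7]oc(=O)[cH:6]1.C[C:9]#[C:2]C(F)(F)F>>CO[C:5]1=[CH:4][C@H:7]2OC(=O)[C@@H:6]1[C:2](C(F)(F)F)=[C:9]2C` runs: where its transition state lies, in what order its bonds change and how high its barrier is.

In the pyrone, C5 carries the methoxy group, and C6 stands beside it, bonded also to the ring carbonyl carbon. C7 is bonded to C4 and to the ring oxygen. On the alkyne, C2 bears the trifluoromethyl group and C9 bears the methyl group. The step drawn here, read from left to right, is a Diels-Alder reaction of a 2-pyrone with an alkyne. Two bonds form, C6-C2 and C7-C9.

From the structures the forecaster expected C6 and C7 to be nucleophilic through the methoxy group and the ring oxygen, but was mistaken about C7: these donors enrich C6 and C4, not C7. The forecaster reasoned that the trifluoromethyl group would make the alkyne electrophilic and leave C9 as the site of attack. The forecaster thought that negative charge building on C2 would be stabilised beside that group. The forecaster expected the trifluoromethyl group on C2 and the methoxy group beside C6 to slow the C6-C2 contact. The forecaster concluded that C7-C9 would change before C6-C2. The forecaster reasoned that the oxygen lone pairs would stabilise a polarised passage, and it concluded that the path would run in one stage. The transition state should be central, in the forecaster's view. Disrupting the stabilisation of the pyrone ring should cost energy, while the electronic match of the partners should lower that cost.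

In what comes next, the level is B3LYP-D3(BJ)/def2-SVP in the gas phase and the energies are given in electronic energy, unless something else is named; a barrier is counted from the complex of the two partners. For the bonds, the charges are IAO charges and the bond orders are of Wiberg's kind, in the IAO basis.

Take the atoms C6 and C2 and the atoms C7 and C9: 2% into the stretch of the path in which the bonds change, the electronic energy at B3LYP-D3(BJ)/def2-SVP in the gas phase stands at 19.4 kcal/mol above the complex of the two partners; C6-C2 is 2.59 Å long (bond order 0.06), C7-C9 is 2.70 Å long (0.04). How many stages does the path have? The blind forecast that the path would run in one stage holds: the path runs in one stage.

Where does the transition state lie? The transition state comes at 44% of the stretch of the path in which the bonds change. The blind forecast that the transition state would be central does not hold: judged by how far the bond changes have come at the transition state, 34% on average (under 40% early, over 60% late), the transition state is early; the per cent of the stretch says where it lies on the way, which is another measure.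

Do C6-C2 and C7-C9 change together or one after the other? The blind forecast that C7-C9 would change before C6-C2 along the path does not hold: along the path C6-C2 and C7-C9 change together. C6-C2 reaches half of its change at 54% of the stretch of the path in which the bonds change; C7-C9 reaches half of its change at 55% of that stretch.

Back at C6-C2 and C7-C9, 50% into the stretch of the path in which the bonds change, the electronic energy at B3LYP-D3(BJ)/def2-SVP in the gas phase stands at 30.0 kcal/mol above the complex of the two partners; C6-C2 is 2.13 Å long (bond order 0.43), C7-C9 is 2.17 Å long (0.41). At 50% of that stretch the path is not yet at its end: the energy there lies 53.5 kcal/mol above the minimum at the product end of the path. The step has a reaction energy of -23.5 kcal/mol in electronic energy between the minima at the two ends of the path at B3LYP-D3(BJ)/def2-SVP in the gas phase.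

How high is the barrier? The calculation gives a 33.5 kcal/mol barrier in electronic energy above the complex of the two partners at ωB97M-V/def2-TZVP//B3LYP-D3(BJ)/def2-SVP in the gas phase. The path itself has a 30.7 kcal/mol barrier in electronic energy above the complex of the two partners at B3LYP-D3(BJ)/def2-SVP in the gas phase. The blind forecast of 24.0 kcal/mol for the barrier in electronic energy above the complex of the two partners at B3LYP-D3(BJ)/def2-SVP in the gas phase came out 6.7 kcal/mol too low.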